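`C1C[N+:6]([O-:9])=[CH:1]C1.FC(F)[C:8](C(F)(F)F)=[O:7]`

Notes to self, reading the groups off the structures. On the carbonyl carbon C8 sit a difluoromethyl group and a trifluoromethyl group, and the only other neighbour of C8 is the carbonyl oxygen O7. So this ketone has a fluorinated carbon on each side of its carbonyl group and no hydrogen on C8 itself. In the other molecule, C1 carries one hydrogen, is joined to a ring methylene carbon and has a double bond to N6. N6 carries the formal plus charge. O9 carries the formal minus charge and has N6 as its only neighbour. The third neighbour of N6 is another ring methylene carbon. That ring has five atoms: one nitrogen and four carbons, three of them methylene groups.

Written out with the reacting atoms labelled, the reaction is `C1C[N+:6]([O-:9])=[CH:1]C1.FC(F)[C:8](C(F)(F)F)=[O:7]>>FC(F)[C@@:8]1(C(F)(F)F)[O:9][N:6]2CCC[C@@H:1]2[O:7]1`.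

The step drawn here, read from left to right, is a 1,3-dipolar cycloaddition of a nitrone to a carbonyl group.

Two bonds form: C1-O7 forms between the ring carbon and the carbonyl oxygen, and O9-C8 forms between the nitrone oxygen and the carbonyl carbon. C1-N6 drops to a single bond, and O7-C8 drops to a single bond. No atom pair comes apart: O9 stays on N6. The drawn formal charges on N6 and O9 are gone in the product, where N6 has three neighbours: C1, O9 and the ring methylene carbon.

The product is drawn as two five-membered rings sharing one bond. The shared bond is C1-N6. The original ring keeps its three methylene groups. The new ring runs C8, O9, N6, C1, O7 and back to C8. C8 ends up with four singly bonded neighbours: O7, O9 and the two fluorinated groups, which stay in place. C1 keeps its hydrogen, and its other neighbours are O7, N6 and the ring methylene carbon. Both C1 and C8 are stereocentres as drawn. The path runs through the exo transition state.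

How far a bond has come means the share that it has made of its change in Wiberg bond order between the path's two ends; energies are electronic, at B3LYP-D3(BJ)/def2-SVP, in the gas phase, counted from the complex of the two partners. 7.3 kcal/mol up to the saddle point, -6.7 kcal/mol from end to end of the path. The saddle point in numbers: C1-O7 2.00 Å (bond order 0.34) and O9-C8 1.68 Å (bond order 0.61). On the mean the two forming bonds have come 47% of their way at the saddle point; the 31 steps of its class computed alike show a median of 47%, eight of ten between 44% and 49%: this step lies inside that span. Halved at the median of their reaction energies, -6.6 kcal/mol, these steps show a median of 46% at the saddle points of the more downhill half and of 47% in the other half: within a point of each other: in this class the two halves do not part; this step is of the more downhill half. Over 159 classes computed alike the classes' saddle points lie at a median of 26% in the most downhill third of the classes, by their median reaction energies (-108.0 kcal/mol to -34.6 kcal/mol), of 39% in the middle third and of 51% in the third at the uphill end (-9.5 kcal/mol to +38.3 kcal/mol); this step's class, at -6.6 kcal/mol, stands in the last third; for related steps textbooks know this direction, the more downhill the earlier the saddle point, as the Hammond postulate. Eight of ten or more of the steps of this step's class keep within 3 points of its median; allow for as much on a next step of the class.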